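`CC1=C(C[C:4](c2sccc2Br)=[O:7])C(=O)c2ccccc2C1=O.[IrH+:3]<-1<-2<-3<-4<-5(<-[c-]6([c]2([c]3(C)[c]4(C)[c]65C)C)C)[N:5](S(=O)(=O)c2ccc(cc2)C)CC[NH2:6]1`

The quinone with its methyl group, the bromothiophene, the tosyl group on N5 and the carbon ring on Ir3 come through this step untouched. Here is the step, ketone and iridium hydride complex: `CC1=C(C[C:4](c2sccc2Br)=[O:7])C(=O)c2ccccc2C1=O.[IrH+:3]<-1<-2<-3<-4<-5(<-[c-]6([c]2([c]3(C)[c]4(C)[c]65C)C)C)[N:5](S(=O)(=O)c2ccc(cc2)C)CC[NH2:6]1>>CC1=C(C[C@H:4](c2sccc2Br)[OH:7])C(=O)c2ccccc2C1=O.[Ir+:3]<-1<-2<-3<-45(<-[c]6(C)[c]4(C)[c-]1([c]3(C)[c]62C)C)[N:5](CC[NH:6]5)S(=O)(=O)c1ccc(C)cc1`

As drawn, the step is a transfer of two hydrogens, one from iridium and one from nitrogen, to a carbonyl group. H3 sits on Ir3 as a hydride, and Ir3 also holds N5 and N6, with H6 on N6. An arrow in the drawing marks a ligand atom that lends electrons to the metal, and neighbouring carbons with arrows are held side-on as one unit. At the start Ir3 carries pentamethylcyclopentadienyl and a tosylated ethylenediamine. The charges drawn on the metal and on its ring cancel, and the complex is neutral. The ketone C4-O7 carries the bromothiophene and a methylene, and that methylene is bonded to the quinone ring. A neural network potential named OrbMol v2 produced energies and structures. The two drawn molecules make up one complex at the start and at the end. Just this one step of the cycle was computed. By the drawing, C4-H3 and O7-H6 form, and Ir3-H3 and N6-H6 break. In the final drawing C4 is a stereocentre holding the former H3, O7, the thiophene and the methylene.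

The forecaster was given the drawing, the kind of step, the method and a note on the starting form, but no number. The forecaster took the iridium hydride for a strong donor, with the methylated carbon ring pushing electron density onto the metal, and reckoned that N5 would lend its lone pair to the electron-poor metal as H3 left. C4 looked fairly electrophilic, carrying a brominated thiophene that the forecaster took for electron-poor (probably wrongly, as thiophene is electron-rich even with a bromine on it) and linked through the methylene to a withdrawing quinone, and the ortho bromine seemed likely to twist the ring out of conjugation and help hydride attack, at some cost in crowding. A hydrogen bond from N6-H6 to O7 seemed set to pre-organise the start and polarise the carbonyl, and the forecaster pictured a concerted, asynchronous passage through a ring of atoms, with hydride running ahead of proton. In the gas phase, counted from that hydrogen-bonded minimum, the barrier was judged modest. Overall, the forecaster judged the trade of metal-hydride and nitrogen-hydrogen bonds for carbon-hydrogen and oxygen-hydrogen bonds, with the carbonyl pi bond lost, nearly balanced and tilted slightly downhill by a ketone taken to be activated. At the saddle point, C4-H3 was pictured as still much longer than a finished bond, and Ir3-H3 as moderately stretched.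

Now the calculation, energies first. OrbMol v2 aims to copy ωB97M-V/def2-TZVPD; a small network taught at that level on like steps corrected the electronic energies. Electronic energies include no zero-point energy, and a hydrogen moves in this step. Gas-phase electronic energy is meant, measured from the first minimum. The calculation gives this step a 21.5 kcal/mol barrier. The barrier counts from one arrangement and conformer of the partners, and a lower one is not ruled out. The step ends 3.2 kcal/mol above its start, leaving 18.3 kcal/mol for the reverse step. On the barrier the forecaster gave 9.0 kcal/mol, which is 12.5 kcal/mol too low. The guess for end minus start, -2.0 kcal/mol, ended up 5.2 kcal/mol too low.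

The lengths around the moving hydrogens come next, each followed by its verdict. In the starting form Ir3-H3 is 1.60 Å, at the top of the barrier 1.87 Å. The guess for Ir3-H3 at the transition state, 1.73 Å, was 0.14 Å too short. C4-H3 passes from 1.30 Å at the top of the barrier to 1.09 Å in the final form. The guess for C4-H3 in the transition state, 1.52 Å, proved 0.22 Å too long. N6-H6 moves from 1.02 Å in the starting form to 1.06 Å at the top of the barrier. O7-H6 is 0.99 Å in the final form. At the top of the barrier O7-C4 measures 1.30 Å; it is 1.22 Å in the starting form and 1.41 Å in the final form. The metal's nitrogens and the angles of the passage finish the picture. At the top of the barrier Ir3-N6 is 2.12 Å; it is 2.15 Å in the starting form and 1.99 Å in the final form. Ir3-N5 moves from 2.12 Å in the starting form to 2.14 Å at the top of the barrier and to 2.01 Å in the final form. The angle Ir3-H3-C4 measures 150° at the top of the barrier. At the top of the barrier the angle N6-H6-O7 comes to 156°. The saddle-point length of O7-H6 is left out, as the method fixes it less well.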